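Look at the two molecules as drawn, and you can read the whole step off them. The three-atom partner `[CH:3]#[N+:5][NH-:7]` is a chain C3, N5, N7, with a formal positive charge on N5 and a formal negative charge on N7. The alkene `COC(=O)[CH:4]=[CH2:8]` carries a methyl ester group on C4, while C8 is a plain methylene end. What must happen? C3-C4 forms and N7-C8 forms, which closes the ring of `COC(=O)[C@H:4]1[CH:3]=[N:5][NH:7][CH2:8]1`. Inside the partners, C3-N5 drops to a double bond and C4-C8 drops to a single bond. At the saddle point the reacting atoms form a ring of five atoms, with the ester carbonyl group s-cis to the reacting C4-C8 double bond.

Now the question of the hour: how high is the barrier? And which of several correct numbers do you mean when you say that? You need a convention, and it is this: unless something else is named, an energy here is an electronic energy at ωB97M-V/def2-TZVP on geometries from B3LYP-D3(BJ)/def2-SVP in the gas phase, and a barrier is counted from the separated molecules. On that footing the calculation finds a barrier in electronic energy above the separated molecules at ωB97M-V/def2-TZVP//B3LYP-D3(BJ)/def2-SVP in the gas phase that comes to 3.5 kcal/mol.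

Next you change the kind of energy. Zero-point energy is the vibrational energy that a molecule keeps even in its lowest quantum state. With it included, the saddle point has a barrier in electronic energy with zero-point energy above the separated molecules at ωB97M-V/def2-TZVP//B3LYP-D3(BJ)/def2-SVP in the gas phase that comes to 5.1 kcal/mol. The enthalpy comes next, with a barrier in enthalpy above the separated molecules at ωB97M-V/def2-TZVP//B3LYP-D3(BJ)/def2-SVP in the gas phase that comes to 4.3 kcal/mol. What about free energy? Here the computed result is a barrier in free energy (harmonic, 1 atm) above the separated molecules at ωB97M-V/def2-TZVP//B3LYP-D3(BJ)/def2-SVP in the gas phase that comes to 16.6 kcal/mol. Treat the low modes differently and you obtain a barrier in free energy (low modes after Grimme, 1 atm) above the separated molecules at ωB97M-V/def2-TZVP//B3LYP-D3(BJ)/def2-SVP in the gas phase that comes to 17.0 kcal/mol. Change the standard state as well and you arrive at a barrier in free energy (low modes after Grimme, 1 M) above the separated molecules at ωB97M-V/def2-TZVP//B3LYP-D3(BJ)/def2-SVP in the gas phase that comes to 15.1 kcal/mol.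

So much for the kind of energy. From where do you count? The two partners form a complex on their way to the saddle point, and that complex is a starting point of its own. Counting from it, you get a barrier in electronic energy above the complex of the two partners at ωB97M-V/def2-TZVP//B3LYP-D3(BJ)/def2-SVP in the gas phase that comes to 9.1 kcal/mol. In free energy the same starting point yields a barrier in free energy (harmonic, 1 atm) above the complex of the two partners at ωB97M-V/def2-TZVP//B3LYP-D3(BJ)/def2-SVP in the gas phase that comes to 12.1 kcal/mol. How far apart do the two zeros lie at the level of the geometries? There, counted from the complex of the two partners the barrier in electronic energy at B3LYP-D3(BJ)/def2-SVP in the gas phase is 8.9 kcal/mol higher than counted from the separated molecules. One caution: in a basis of this size each partner borrows the other's basis functions once the two are close, which lowers the complex and the transition state by a few kcal/mol against the separated molecules (basis-set superposition).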